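The question is how high the barrier of `O=C1CC[N+:2](=[CH2:9])[N-:6]1.C1CC1[CH:4]=[CH2:7]>>O=C1CC[N:2]2[CH2:9][C@H:4](C3CC3)[CH2:7][N:6]12` stands, how long the two forming bonds are at the transition state, and where on the path that transition state lies.

On seeing the structures the forecaster thought that the methylene carbon C9 and the anionic ring nitrogen N6 would be the two ends of a dipole, and that they would add across the terminal alkene in one transition state.

As drawn, from left to right, this step is a 1,3-dipolar cycloaddition of an azomethine imine to an alkene. Partner A is `[CH2:9]=[N+:2]1CCC(=O)[N-:6]1`, which bears N2, N6 and C9, and partner B is `[CH2:7]=[CH:4]C1CC1`, which bears C4 and C7. Partner A is a five-membered ring with a carbonyl group. Its nitrogen N2 carries the formal positive charge and the double bond to C9, and N6, next to the carbonyl carbon, carries the formal negative charge. In partner B the cyclopropyl group stands on C4, and C7 is the terminal methylene carbon. Two bonds form, C9-C4 and N6-C7, while C9-N2 and C4-C7 each drop to a single bond. The product holds two fused five-membered rings.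

The forecaster reasoned that C9 would be the electrophilic end of the dipole and that N6 would be the nucleophilic end. It argued that electrons should flow from the alkene toward C9. The cyclopropyl group was thought to be a mild donor that would best support positive charge at C4. The forecaster reasoned that with C9 bonding to C4 any positive charge would sit on the unsubstituted C7, which would gain no such support. That should remove much of the drive toward a strongly uneven transition state, and the two forming bonds should reach comparable lengths. The more substituted carbon C4 should lengthen C9-C4 slightly, and N6-C7 to the terminal carbon might come out somewhat shorter than otherwise. The forecaster concluded that both lengths would sit close together, with N6-C7 slightly longer than C9-C4.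

The forecaster judged the dipole reactive. It reasoned that a weakly activated alkene, the mismatched regiochemistry and the cost of bringing two molecules together should raise the free energy of activation. The forecaster expected a central transition state, since both bonds should be partly formed and neither should be close to its final length.

Now to the calculation. The path has a single stage. The optimised structure has C9-C4 measuring 2.15 Å at the transition state. The forecast of 2.24 Å for C9-C4 proved 0.09 Å too long, which counts as a hit. For the nitrogen-carbon contact, the calculation finds N6-C7 measuring 2.22 Å. The forecast of 2.32 Å for N6-C7 proved 0.10 Å too long, which counts as a hit. The new ring ends with C9-C4 measuring 1.55 Å at the product end of the path and N6-C7 measuring 1.44 Å.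

By bond order is meant the Wiberg bond order in the IAO basis, by charge the IAO charge, at B3LYP-D3(BJ)/def2-SVP. On that scale, the bond order of C9-C4 at the transition state, 0.41, is larger than that of N6-C7, 0.33. The two bonds drawn double in the partners carry a C9-N2 bond order of 1.35 at the transition state and a C4-C7 bond order of 1.50. The two forming bonds have made 37% of their change in bond order on average, alongside a synchronicity of 0.89 at the transition state. The blind forecast that the transition state would be central does not hold: the saddle point is early.

What remains is the energy. Here the level is M06-2X/def2-TZVP//B3LYP-D3(BJ)/def2-SVP in the gas phase, energies are told in free energy (low modes after Grimme, 1 atm) and a barrier is measured from the complex of the two partners, save where something else is named. Across the whole step the calculation has a reaction energy of -27.3 kcal/mol between the minima at the two ends of the path, in free energy (low modes after Grimme, 1 atm) at M06-2X/def2-TZVP//B3LYP-D3(BJ)/def2-SVP in the gas phase. Split into its parts, the 14.6 kcal/mol of electronic energy to distort partner A, the 9.5 kcal/mol of electronic energy to distort partner B and the electronic interaction energy of -16.4 kcal/mol between them add up to the barrier of 7.7 kcal/mol in electronic energy above the separated molecules at B3LYP-D3(BJ)/def2-SVP in the gas phase. Of the two distortions, the electronic distortion energy of partner A at B3LYP-D3(BJ)/def2-SVP in the gas phase, 14.6 kcal/mol, is larger than that of partner B, 9.5 kcal/mol. The climb itself comes out as a 22.3 kcal/mol barrier above the complex of the two partners, in free energy (low modes after Grimme, 1 atm) at M06-2X/def2-TZVP//B3LYP-D3(BJ)/def2-SVP in the gas phase. The blind forecast of 24.0 kcal/mol for the barrier in free energy (low modes after Grimme, 1 atm) above the complex of the two partners at M06-2X/def2-TZVP//B3LYP-D3(BJ)/def2-SVP in the gas phase proved 1.7 kcal/mol too high, which counts as a hit.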